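`O=c1o[cH:5][cH:8][cH:4][cH:1]1.CO[CH:9]=[CH2:3]>>CO[C@H:9]1[C@@H:1]2C(=O)O[C@@H:5]([CH:8]=[CH:4]2)[CH2:3]1`

`O=c1o[cH:5][cH:8][cH:4][cH:1]1.Cc1ccc([CH:9]=[CH2:3])cc1>>Cc1ccc([C@H:9]2[C@@H:1]3C(=O)O[C@@H:5]([CH:8]=[CH:4]3)[CH2:3]2)cc1`

The pair shown is made of two reactions of a single class: each time, from left to right as drawn, a Diels-Alder reaction of a 2-pyrone with an alkene.

The left-hand side of both the methoxy member and the 4-methylphenyl member holds the same pyrone, whose ring runs through C1, C4, C8 and C5; C1 stands next to the carbonyl carbon and C5 next to the ring oxygen. Its partner on that side is an alkene in which C9 is doubly bonded to the methylene end C3. Each right-hand side is one bridged molecule with C1 and C5 as its bridgeheads. Three bridges of two atoms each link these bridgeheads: the ester unit, C4-C8 and C9-C3. Two bonds form, C1-C9 and C5-C3, and neither has a counterpart on the left-hand side. The double bonds C9-C3, C1-C4 and C8-C5 of the left-hand side are gone: each drops to a single bond, and C4-C8 rises to a double bond. The one group that is changed stands on C9: a methoxy group, bonded through its oxygen, in the methoxy member, and a 4-methylphenyl group, bonded through a ring carbon, in the 4-methylphenyl member. On the left-hand side this group sits on the alkene carbon C9; on the right-hand side it sits on the ring carbon C9, joined to C1 and C3. On both sides it stands directly on an atom whose bonds change.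

Right-hand side less left-hand side, taken between the separate, relaxed molecules of the two sides: that is either member's reaction energy; neither kind of energy has structures of its own: structures and harmonic frequencies are those of B3LYP-D3(BJ)/def2-SVP; the reaction energies compared come from the single level B3LYP-D3(BJ)/def2-SVP, for the gas phase; a difference of 1.0 kcal/mol or less is too close to call; above that, the lower reaction energy is the more negative or less positive one; in the free energies the temperature is 298.15 K and each molecule is an ideal gas at 1 atm; two molecules end as one in both reactions: translation and rotation are given up for vibration, a loss of entropy that the free energy counts and the electronic energy does not.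

The reaction energies in electronic energy are -22.2 kcal/mol (the methoxy member) and -23.3 kcal/mol (the 4-methylphenyl member), so that the 4-methylphenyl member lies 1.1 kcal/mol lower.

In free energy the reaction energy of the methoxy member is -4.6 kcal/mol and that of the 4-methylphenyl member -4.6 kcal/mol: to the tenth the two values agree, too close to call.

The 4-methylphenyl member's reaction energy less the methoxy member's equals the energy of an exchange on paper, in which the 4-methylphenyl member's reaction runs forwards and the methoxy member's backwards.

The step from electronic energy to free energy changes the reaction energy of the methoxy member by +17.6 kcal/mol and that of the 4-methylphenyl member by +18.7 kcal/mol: the difference goes from -1.1 kcal/mol to 0.0 kcal/mol, a change of 1.1 kcal/mol.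

For this class the count runs over 168 pairs, which draw on 123 reactions: signs aside, the median is 18.7 kcal/mol for a reaction energy's shift and 0.3 kcal/mol for a difference's change, and 0.7 kcal/mol bounds the change in eight pairs out of ten; 118 pairs can be ranked in electronic energy, and in free energy the ranking is unchanged in 105, reversed in none and lost, as too close, in 13; this pair was itself counted for the class.

On a further pair from this class, the difference in electronic energy is kept as the estimate in free energy, with 0.7 kcal/mol either way covering eight cases out of ten; the lower member stays the lower in 105 of 118 pairs that can be ranked; for a single reaction energy the median shift is 18.7 kcal/mol: at least twice a difference's 0.3 kcal/mol; the accuracy of the harmonic treatment is not what these counts test.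

This pair's own difference changes by 1.1 kcal/mol between the two settings, outside the rule's 0.7 kcal/mol; the 4-methylphenyl member lies lower in electronic energy, while in free energy no lower member can be named.

How often such an estimate holds was counted on some computed cases of the class; for further cases it may hold less often.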